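In `COC(OC)[C:9](=[CH2:2])[CH2:1][S@@:5](C)=[O:6]>>COC(OC)[C:9]([CH2:2][O:6][S:5]C)=[CH2:1]`, which bonds have to be made and broken, and what barrier does this step have?

C2-O6 has to be made and C1-S5 has to be broken. The step drawn here, read from left to right, is a [2,3]-sigmatropic rearrangement of an allylic sulfoxide or selenoxide (the Mislow-Evans type). One molecule stands on each side of the arrow, and nothing enters or leaves: the reactant and the product are isomers.

Let us begin with the reactant and read it patiently from the sulfur outward. S5 carries three groups as drawn: a methyl group, the oxygen O6 on a double bond, and the methylene carbon C1. The drawing also gives S5 a defined configuration. C1 is joined to C9, and C9 is doubly bonded to the methylene carbon C2. The third group on C9 is a carbon bearing one hydrogen and two methoxy groups, a dimethyl acetal. That acetal and the methyl group on S5 stay as they are throughout the step.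

Now take the bonds that change without being made or broken outright. C9-C1 rises to a double bond. C2-C9 drops to a single bond. S5-O6 drops to a single bond. The reacting atoms are C1, C9, C2, O6 and S5, and at the saddle point they form a ring of five atoms.

In the product, `[CH2:1]=[C:9]([CH2:2][O:6][S:5]C)C(OC)OC`, C2 is a methylene group between C9 and O6, C1 is the methylene end of the new double bond, and S5 bears O6 and the methyl group.

Counted from the reactant at its lowest located minimum: electronic energies, gas phase, geometries from B3LYP-D3(BJ)/def2-SVP throughout. At B3LYP-D3(BJ)/def2-SVP this step's barrier is 12.7 kcal/mol, at ωB97M-V/def2-TZVP 25.1 kcal/mol: a move by +12.4 kcal/mol. That move has a median of +12.1 kcal/mol in its class (99 steps computed alike) and runs from +7.3 kcal/mol to +13.6 kcal/mol in eight of ten: this step lies inside that span. For a next step of this class computed alike: add the class's median to the barrier at B3LYP-D3(BJ)/def2-SVP and allow for 4.8 kcal/mol: in eight of ten or more of these steps the sum lay that near the barrier at ωB97M-V/def2-TZVP. For this step too the sum came within the allowance: 24.8 kcal/mol, 0.3 kcal/mol from its barrier at ωB97M-V/def2-TZVP; taken as it is, the barrier at B3LYP-D3(BJ)/def2-SVP misses that at ωB97M-V/def2-TZVP by 12.4 kcal/mol; this step is one of the 99 steps counted.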